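Start with what you can read off the drawing, `[CH2:8]=[NH+:3][CH2-:1].c1csc([C:9]#[CH:7])c1>>c1csc([C:9]2=[CH:7][CH2:8][NH:3][CH2:1]2)c1`. On C9 sits a thiophene ring, bound through the ring carbon next to sulfur, and C7 carries one hydrogen. On the other partner, N3 carries one hydrogen and stands between two methylene ends, C8 and C1. The step drawn here, read from left to right, is a 1,3-dipolar cycloaddition of an azomethine ylide to an alkyne.

What are the two molecules on the left? The first, `[CH2:8]=[NH+:3][CH2-:1]`, is a chain of three heavy atoms with a formal plus charge on N3 and a formal minus charge on C1, and a double bond ties C8 to N3. The second, `[CH:7]#[C:9]c1cccs1`, is a terminal alkyne, with a triple bond between C9 and C7. And on the right? The single molecule `[CH:7]1=[C:9](c2cccs2)[CH2:1][NH:3][CH2:8]1` holds a five-membered ring of C9, C7, C8, N3 and C1, with the thiophene ring as its substituent at C9. Which bonds are new? Two bonds form: C8-C7 and C1-C9. Which are gone? None breaks as drawn. C7-C9 drops to a double bond, the one double bond of the new ring, and C8-N3 drops to a single bond. The formal charges on N3 and C1 are gone on the right-hand side.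

A reaction energy is the difference between the separate, relaxed molecules of the two sides; electronic energies in the gas phase are used throughout; both levels are run on one set of geometries, from B3LYP-D3(BJ)/def2-SVP. This step's reaction energy is -84.4 kcal/mol at B3LYP-D3(BJ)/def2-SVP and -78.9 kcal/mol at B3LYP-D3(BJ)/def2-TZVP; that is a shift of +5.5 kcal/mol. Among the 482 steps counted for this class, the shift has a median of +7.2 kcal/mol, eight of ten from +5.8 kcal/mol to +8.2 kcal/mol; this step, one of those counted, lies under that span. On a further step of the class, the class's rule gives its reaction energy at B3LYP-D3(BJ)/def2-TZVP as the one at B3LYP-D3(BJ)/def2-SVP plus 7.2 kcal/mol, give or take 1.4 kcal/mol (how far the span above reaches from its median); the margin tells how well the one level can stand in for the other in this class, not how accurate either is. Worked on this step, -84.4 kcal/mol plus 7.2 kcal/mol makes -77.2 kcal/mol, against -78.9 kcal/mol at B3LYP-D3(BJ)/def2-TZVP; 1.7 kcal/mol apart, outside the margin.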